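A: Start from the drawing, `C[C:2](C[CH:7]([NH2:4])[CH:5](C)C)=[O:9]`. C2 is a ketone carbon that bears a methyl group and the oxygen O9. A methylene group joins it to C7. C7 carries the amino nitrogen N4 and the isopropyl carbon C5, and H4 is one of the hydrogens on N4.

B: And the product?

A: `[H]/[N:4]=[CH:7]/C[C:2](C)([OH:9])[CH:5](C)C`. The isopropyl group now sits on C2, O9 bears the former H4, and C7 is the carbon of an imine.

B: Then list the bonds.

A: C7-C5 breaks and C5-C2 forms. N4-H4 breaks and O9-H4 forms. C7-N4 rises to a double bond, and C2-O9 drops to a single bond. The reacting atoms C5, C7, N4, H4, O9 and C2 close a ring of six at the transition state.

B: What would somebody say who had only these drawings?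

A: The forecaster reasoned that moving a saturated alkyl carbon would be the costly part. It reasoned that the isopropyl carbon has no pi system to steady it between two carbons. Help from the nitrogen lone pair and from the oxygen was expected to stay limited, so the barrier should be large.

B: And the timing?

A: The forecaster expected the carbon skeleton to move ahead of the hydrogen. It reasoned that C7-C5 would stretch before O9 could pull H4 off N4. The transition state should then be central, with H4 still expected on nitrogen there. The forecaster pictured a path in two stages, with skeleton rearrangement expected to be followed by a separate proton transfer.

B: Fix the conventions, then walk the path.

A: For everything below, energies are given in electronic energy at B3LYP-D3(BJ)/def2-SVP in the gas phase, unless something else is named, and a barrier is counted from the minimum at the reactant end of the path. And by bond order is meant the Wiberg bond order in the IAO basis, by charge the IAO charge.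

B: Where do the four bonds stand at the reactant end of the stretch?

A: Look at the two carbon-carbon distances and at the hydrogen between N4 and O9: 1% into the stretch of the path in which the bonds change, the electronic energy at B3LYP-D3(BJ)/def2-SVP in the gas phase stands at 27.2 kcal/mol above the minimum at the reactant end of the path; C5-C2 is 2.55 Å long (bond order 0.02), O9-H4 is 1.97 Å long (0.04), C7-C5 is 1.82 Å long (0.85), N4-H4 is 1.03 Å long (0.88).

B: Next I would look at the middle of the stretch, again at C5 between its two partners and at H4.

A: There, 50% into that stretch the energy stands at 64.8 kcal/mol; C5-C2 is 2.27 Å long (bond order 0.29), O9-H4 is 1.73 Å long (0.11), C7-C5 is 2.44 Å long (0.34), N4-H4 is 1.04 Å long (0.78).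

B: Where does the top of the path come?

A: In the calculation the transition state comes at 59% of the stretch of the path in which the bonds change. On its position: the blind forecast that the transition state would be central holds: judged by how far the bond changes have come, the transition state is central.

B: Which bond is the one to watch for the sequence?

A: For the carbon atoms, along the path C7-C5 changes before C5-C2. For the hydrogen, along the path N4-H4 and O9-H4 change together. As for the skeleton against the hydrogen, the blind forecast that C7-C5 would change before O9-H4 along the path holds: along the path O9-H4 lags behind C7-C5.

B: Does the path split into separate phases?

A: The forecast that the path would run in two stages does not hold: the path has a single stage.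

B: How high is the top?

A: The path's own level gives a 66.3 kcal/mol barrier in electronic energy above the minimum at the reactant end of the path at B3LYP-D3(BJ)/def2-SVP in the gas phase. A single-point energy on the same geometries yields a 74.5 kcal/mol barrier in electronic energy above the minimum at the reactant end of the path at ωB97M-V/def2-TZVP//B3LYP-D3(BJ)/def2-SVP in the gas phase.

B: And the height against what was said from the drawings?

A: Concerning the height, the blind forecast of 60.0 kcal/mol for the barrier in electronic energy above the minimum at the reactant end of the path at B3LYP-D3(BJ)/def2-SVP in the gas phase came out 6.3 kcal/mol too low.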